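Student: When someone quotes "the barrier" for this step, which number do they mean?

Tutor: Let us start from the drawing: `O=CC[N:1]1CCCC1.[CH3:4][Br:2]>>O=CC[N+:1]1([CH3:4])CCCC1.[Br-:2]`. The amine contains a saturated five-membered ring. N1 is a member of that ring, and its third substituent is a methylene group that carries an aldehyde group. C4 is a methyl carbon bonded to Br2. Across the arrow N1-C4 forms and C4-Br2 breaks, which leaves a positive formal charge on N1 and a bromide anion.

The step drawn here, read from left to right, is a Menshutkin reaction (an amine with an alkyl halide).

A forecaster who saw only these structures would reason as follows. From the drawing one would expect the aldehyde group to draw electron density away from N1 through the methylene. The forecaster reasoned that this would weaken N1 as a nucleophile and destabilise the positive charge on it. It expected a barrier a little above that of the parent amine without the aldehyde group. The forecaster judged that the step should run downhill to a solvated ion pair, with the aldehyde group taking back part of the gain.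

How high, then, is the climb? Barriers are counted from the separated molecules; the geometries were optimised in that medium too; unless something else is named they are given in electronic energy, in a conductor-like polarizable continuum model of acetonitrile, at ωB97M-V/def2-TZVP//B3LYP-D3(BJ)/ma-def2-SVP (with p functions on hydrogen). The calculation arrives at a barrier in electronic energy above the separated molecules at ωB97M-V/def2-TZVP//B3LYP-D3(BJ)/ma-def2-SVP (with p functions on hydrogen) in a conductor-like polarizable continuum model of acetonitrile that comes to 11.1 kcal/mol. As to that height, the blind forecast of 23.0 kcal/mol for the barrier in electronic energy above the separated molecules at ωB97M-V/def2-TZVP//B3LYP-D3(BJ)/ma-def2-SVP (with p functions on hydrogen) in a conductor-like polarizable continuum model of acetonitrile came out 11.9 kcal/mol too high.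

Now for your question itself. The same saddle point carries several further figures, one for each kind of energy. Zero-point energy is the energy that a molecule keeps in its vibrations even in its lowest state. Counting it yields a barrier in electronic energy with zero-point energy above the separated molecules at ωB97M-V/def2-TZVP//B3LYP-D3(BJ)/ma-def2-SVP (with p functions on hydrogen) in a conductor-like polarizable continuum model of acetonitrile that comes to 12.8 kcal/mol. Next comes enthalpy, with a barrier in enthalpy above the separated molecules at ωB97M-V/def2-TZVP//B3LYP-D3(BJ)/ma-def2-SVP (with p functions on hydrogen) in a conductor-like polarizable continuum model of acetonitrile that comes to 12.5 kcal/mol. The harmonic treatment of free energy brings a barrier in free energy (harmonic, 1 atm) above the separated molecules at ωB97M-V/def2-TZVP//B3LYP-D3(BJ)/ma-def2-SVP (with p functions on hydrogen) in a conductor-like polarizable continuum model of acetonitrile that comes to 23.9 kcal/mol. Treating the low modes after Grimme gives a barrier in free energy (low modes after Grimme, 1 atm) above the separated molecules at ωB97M-V/def2-TZVP//B3LYP-D3(BJ)/ma-def2-SVP (with p functions on hydrogen) in a conductor-like polarizable continuum model of acetonitrile that comes to 24.3 kcal/mol. Changing the standard state, the harmonic treatment arrives at a barrier in free energy (harmonic, 1 M) above the separated molecules at ωB97M-V/def2-TZVP//B3LYP-D3(BJ)/ma-def2-SVP (with p functions on hydrogen) in a conductor-like polarizable continuum model of acetonitrile that comes to 22.0 kcal/mol. With the low modes after Grimme, the same change brings a barrier in free energy (low modes after Grimme, 1 M) above the separated molecules at ωB97M-V/def2-TZVP//B3LYP-D3(BJ)/ma-def2-SVP (with p functions on hydrogen) in a conductor-like polarizable continuum model of acetonitrile that comes to 22.4 kcal/mol.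

The level of theory is a separate choice, so keep the structures fixed and vary the method. On the geometries optimised at B3LYP-D3(BJ)/ma-def2-SVP (with p functions on hydrogen), the saddle point's and those of the minima on both sides, the barrier in electronic energy above the separated molecules in a conductor-like polarizable continuum model of acetonitrile comes to 5.6 kcal/mol at B3LYP-D3(BJ)/ma-def2-SVP (with p functions on hydrogen), 6.6 kcal/mol at B3LYP-D3(BJ)/def2-TZVP, 10.3 kcal/mol at M06-2X/def2-TZVP and 11.1 kcal/mol at ωB97M-V/def2-TZVP.

The medium is one more choice, and three comparisons cover it. Going from the gas phase to a conductor-like polarizable continuum model of dichloromethane at B3LYP-D3(BJ)/ma-def2-SVP (with p functions on hydrogen), both on the geometries optimised in a conductor-like polarizable continuum model of acetonitrile, in electronic energy, lowers the barrier, counted from the separated molecules, by 6.3 kcal/mol. In the second comparison, going from the gas phase to a conductor-like polarizable continuum model of acetonitrile at B3LYP-D3(BJ)/ma-def2-SVP (with p functions on hydrogen), both on the geometries optimised in a conductor-like polarizable continuum model of acetonitrile, in electronic energy, lowers the barrier, counted from the separated molecules, by 7.2 kcal/mol. In the third, going from the gas phase to a conductor-like polarizable continuum model of water at B3LYP-D3(BJ)/ma-def2-SVP (with p functions on hydrogen), both on the geometries optimised in a conductor-like polarizable continuum model of acetonitrile, in electronic energy, lowers the barrier, counted from the separated molecules, by 7.3 kcal/mol.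

Where does the step lead? The path ends with a -23.9 kcal/mol reaction energy in electronic energy between the minima at the two ends of the path at ωB97M-V/def2-TZVP//B3LYP-D3(BJ)/ma-def2-SVP (with p functions on hydrogen) in a conductor-like polarizable continuum model of acetonitrile. A second figure is a -25.5 kcal/mol reaction energy in electronic energy between the minima at the two ends of the path at B3LYP-D3(BJ)/ma-def2-SVP (with p functions on hydrogen) in a conductor-like polarizable continuum model of acetonitrile. The separate molecules have a -21.4 kcal/mol reaction energy in electronic energy between the separate, relaxed molecules of the two sides at ωB97M-V/def2-TZVP//B3LYP-D3(BJ)/ma-def2-SVP (with p functions on hydrogen) in a conductor-like polarizable continuum model of acetonitrile. The blind forecast of -12.0 kcal/mol for the reaction energy in electronic energy between the separate, relaxed molecules of the two sides at ωB97M-V/def2-TZVP//B3LYP-D3(BJ)/ma-def2-SVP (with p functions on hydrogen) in a conductor-like polarizable continuum model of acetonitrile came out 9.4 kcal/mol too high.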